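Study notes, one step to keep: `CC(C)[C:2](=[O:6])[Si:8](C)(C)C>>CC(C)[C:2][O:6][Si:8](C)(C)C`.

The forecaster thought that silicon's strong liking for oxygen would be the pull behind the shift. It reasoned that making a divalent carbon from a stable carbonyl would cost more than the new silicon-oxygen bond would give back.

The step drawn here, read from left to right, is a 1,2-shift of silicon from carbon to oxygen in an acylsilane.

Worth writing down what each side looks like. On the left, C2 carries the isopropyl group, a double bond to O6, and Si8, and Si8 carries three methyl groups. On the right, Si8 sits on O6, and C2 is left with two neighbours, the isopropyl group and O6. So the Si8-O6 bond forms, the Si8-C2 bond breaks, and C2-O6 drops to a single bond. The three methyl groups stay on Si8 and the isopropyl group stays on C2, so neither enters the list of changing bonds.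

Back to the forecast. The forecaster concluded that the step would end uphill on account of that carbene. Donation from the oxygen lone pair into the empty orbital on C2 should ease the cost somewhat. The isopropyl group should add a small stabilisation to that carbon as well. Even so, the forecaster expected the barrier to carry the cost of the carbene. It expected a late transition state with the look of the product. A late saddle point would have Si8-C2 clearly stretched past its normal length. Si8-O6 should already be fairly well formed there, though still longer than a normal single bond.

Now the calculation, taken in a fixed order for later reference: energy, then lengths, then bond orders and charges, then the look of the saddle point.

One convention for the energies: what follows is electronic energy at ωB97M-V/def2-TZVP on geometries from B3LYP-D3(BJ)/def2-SVP in the gas phase wherever nothing else is named, with each barrier counted from the minimum at the reactant end of the path. For the climb out of `CC(C)C(=O)[Si](C)(C)C`, the calculation gives a barrier in electronic energy above the minimum at the reactant end of the path at ωB97M-V/def2-TZVP//B3LYP-D3(BJ)/def2-SVP in the gas phase that comes to 29.1 kcal/mol. The blind forecast of 29.0 kcal/mol for the barrier in electronic energy above the minimum at the reactant end of the path at ωB97M-V/def2-TZVP//B3LYP-D3(BJ)/def2-SVP in the gas phase was 0.1 kcal/mol too low, which counts as a hit. On the energy side there remains a reaction energy in electronic energy between the minima at the two ends of the path at ωB97M-V/def2-TZVP//B3LYP-D3(BJ)/def2-SVP in the gas phase that comes to 22.9 kcal/mol.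

Next, the two bonds that silicon trades. The carbon side of the path starts from an Si8-C2 distance of 1.95 Å at the reactant end of the path and passes through an Si8-C2 distance of 2.06 Å at the transition state. The forecast of 2.25 Å for Si8-C2 was 0.19 Å too long. The oxygen side passes through an Si8-O6 distance of 1.87 Å and ends at an Si8-O6 distance of 1.75 Å at the product end of the path. The blind forecast of 1.95 Å for Si8-O6 at the transition state was 0.08 Å too long, which counts as a hit.

Lengths alone leave the electrons out, so bond orders and charges go in the notes too. For these, the charges are IAO charges and the bond orders are of Wiberg's kind, in the IAO basis, at B3LYP-D3(BJ)/def2-SVP. The optimised saddle point carries Si8-O6 with a bond order of 0.42 at the transition state and Si8-C2 with a bond order of 0.47. The carbon-oxygen link appears there as C2-O6 with a bond order of 1.61.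

Charges go beside their starting values. The migrating atom appears as Si8 with a charge of 1.02 e at the reactant end of the path and as Si8 with a charge of 1.23 e at the transition state. The oxygen end appears as O6 with a charge of -0.39 e at the reactant end of the path and as O6 with a charge of -0.46 e at the transition state. The carbon end appears as C2 with a charge of 0.13 e at the reactant end of the path and as C2 with a charge of 0.05 e at the transition state.

Last question: what the saddle point looks like along the path. The path has a single stage. Si8-O6 has covered 60% of the way to its product bond order at the transition state, and Si8-C2 has covered 46% of the way to its product bond order. On average the two forming and breaking bonds stand at 53% of their change in bond order, with a synchronicity of 0.86 at the transition state. The blind forecast that the transition state would be late does not hold: the saddle point is central.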